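The step is drawn here: `[Pd+:5]([c:4]1ccc(O[C@@H](CCNC)c2ccccc2)cc1)(<-[P:3](C(C)(C)C)(C(C)(C)C)C(C)(C)C)<-[OH:2][B-:1]1([c:6]2ccc(F)cc2)OCCO1>>[Pd:5]([c:4]1ccc(O[C@@H](CCNC)c2ccccc2)cc1)(<-[P:3](C(C)(C)C)(C(C)(C)C)C(C)(C)C)([c:6]1ccc(F)cc1)<-[OH:2][B:1]1OCCO1` Starting at the far end of the side chain, a nitrogen carrying a methyl group and a hydrogen leads through a pair of methylene groups to a stereogenic carbon that holds a phenyl ring and an ether oxygen. That oxygen sits on a benzene ring, and at the opposite ring position C4 is bonded to Pd5, which carries the formal positive charge. The phosphine is tri-tert-butylphosphine, bound through P3. The remaining group on Pd5 is the hydroxyl oxygen O2, which gives both electrons to the metal and is also bonded to B1. B1 bears the formal negative charge. Besides O2, it holds both oxygens of a glycol ester ring and C6, the ipso carbon of a phenyl ring with fluorine at the opposite position. What happens here is the transmetalation of an aryl boronate to palladium. One bond is made, Pd5-C6, and one is lost, C6-B1.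

The forecaster took Pd5 for a cationic centre with its open site opposite P3, shielded by the tert-butyl groups and with room for a single incoming group. Since O2 already links B1 to the metal, it reasoned, C6 of the electron-rich aryl could swing into that site through a compact ring of Pd5, O2, B1 and C6, and the start probably held this arrangement already, with a weak contact between metal and aryl ring. With negative charge on B1 activating the aryl and a strongly electrophilic metal, it expected a modest barrier, the main costs being the stretch of C6-B1 and the placing of C6 cis to C4 and, it mistakenly added, beside the phosphine, though the open site it had described lies opposite P3. At the saddle point it pictured C6 bridging both centres, its ring roughly perpendicular to the coordination plane, with the forming bond only moderately longer than its final value and the breaking bond clearly stretched. In the product it saw the charge separation gone, B1 neutral and planar, and O2 a weaker donor left loosely bound opposite C4. A strong bond from metal to aryl, it judged, would outweigh the lost C6-B1 bond and the strain of the neighbouring aryls, making the step moderately exothermic.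

Energies are electronic, for the gas phase, and a barrier counts from the starting minimum; a free energy is named as such. The neural network potential OrbMol v2 was trained to reproduce ωB97M-V/def2-TZVPD; only one starting conformer was followed. The calculation gives a climb of 9.1 kcal/mol in electronic energy to the saddle point. Thermal treatment yields a free energy barrier of 8.1 kcal/mol at 298 K, low modes after Grimme. For the barrier the guess was 12.0 kcal/mol, 2.9 kcal/mol too high. The end lies 2.9 kcal/mol below the start in electronic energy. In free energy the end lies at -4.3 kcal/mol against the start. The second minimum faces a return barrier of 12.0 kcal/mol in electronic energy. The guess for end minus start, -9.0 kcal/mol, lay 6.1 kcal/mol too low.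

The geometry can be followed through the first minimum, the transition state and the second minimum. At the transition state the four atoms on Pd5 pair off, C6 across from P3 and O2 across from C4. Pd5-C6 is 2.35 Å in the first minimum, 2.14 Å at the transition state and 2.02 Å in the second minimum. The guess for the forming bond at the saddle point, 2.22 Å, lay 0.08 Å too long. C6-B1 goes from 1.64 Å in the first minimum to 1.99 Å at the transition state. For the breaking bond at the saddle point the guess was 1.80 Å, 0.19 Å too short. At the transition state B1-O2 comes to 1.46 Å; it is 1.55 Å in the first minimum and 1.38 Å in the second minimum. The sum of the three oxygen-boron-oxygen angles at B1 is 325° in the first minimum, 342° at the transition state and 360° in the second minimum. Pd5-C4 moves from 1.96 Å through 1.97 Å at the transition state to 1.97 Å. Pd5-P3 moves from 2.34 Å through 2.40 Å at the transition state to 2.49 Å. How the boronate binds, and what follows this step, was not computed.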